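As drawn, `Cc1cccc([C:9]#[N+:4][S-:3])c1.OC[C:6]#[CH:1]>>Cc1cccc(-[c:9]2[n:4][s:3][cH:1][c:6]2CO)c1` places an aryl ring with a meta methyl group on C9, a hydroxymethyl group on C6 and a hydrogen atom on C1. As drawn, from left to right, this step is a 1,3-dipolar cycloaddition of a nitrile sulfide to an alkyne. The nitrile sulfide `Cc1cccc([C:9]#[N+:4][S-:3])c1` presents a chain of three atoms, C9, N4 and S3, with a triple bond between C9 and N4, a formal positive charge on N4 and a formal negative charge on S3. The alkyne `OC[C:6]#[CH:1]` is terminal: C6 and C1 are joined by a triple bond, and the hydroxyl group stands one carbon away from C6. Two bonds form, C9-C6 and S3-C1, and they close the five-membered ring of `Cc1cccc(-[c:9]2[n:4][s:3][cH:1][c:6]2CO)c1`, whose members in sequence are C9, N4, S3, C1 and C6. C9-N4 and C6-C1, each drawn triple in its reactant, are ring bonds in the product, where N4 and S3 carry no formal charge. The hydroxymethyl group stands on the ring carbon bonded to C9, and the ring hydrogen on the carbon bonded to S3. One level serves throughout, B3LYP-D3(BJ)/def2-SVP, and the energies are electronic; the zero of every barrier is the separated molecules; the geometries are those optimised in the gas phase, and a solvent model enters by single-point energies on them. For this step a barrier of 7.1 kcal/mol in the gas phase stands beside one of 9.6 kcal/mol in a conductor-like polarizable continuum model of acetonitrile: the change of medium shifts the barrier by +2.5 kcal/mol. With 413 steps of this class counted, the shift of the barrier has +2.5 kcal/mol as its median and +1.9 kcal/mol to +3.8 kcal/mol as the span of eight in ten; this step, itself counted, lies within that span. Where a further step of this class comes in, its barrier in the gas phase plus 2.5 kcal/mol stands for the one in the conductor-like model of acetonitrile, in most cases within 1.3 kcal/mol, the span's greatest distance from the median; that margin is on the change of medium alone; the margin of this class is larger than half of its median shift (1.3 kcal/mol against 2.5 kcal/mol): in eight of ten counted steps the barrier shifts the same way, by +1.9 kcal/mol at one end and +3.8 kcal/mol at the other. Put to this step, the rule gives 7.1 kcal/mol plus 2.5 kcal/mol, or 9.6 kcal/mol: to the tenth the barrier computed in the conductor-like model of acetonitrile; without the 2.5 kcal/mol of the rule the gap is 2.5 kcal/mol.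

How often such an estimate holds was counted on some computed cases of the class; for further cases it may hold less often.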